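In `CC[C:9]#[N+:1][CH2-:7]` an ethyl group sits on C9, N1 stands in the middle of the chain, and C7 is a bare methylene end. N1 carries the positive formal charge and C7 the negative one. In `C[C:5]#[C:3]C1OCCO1` a methyl group sits on C5, and a dioxolane ring, joined through its carbon between the two oxygens, sits on C3. The two alkyne carbons are C3 and C5.

Which bonds change? The reaction as drawn is `CC[C:9]#[N+:1][CH2-:7].C[C:5]#[C:3]C1OCCO1>>CC[C:9]1=[N:1][CH2:7][C:5](C)=[C:3]1C1OCCO1`. The step drawn here, read from left to right, is a 1,3-dipolar cycloaddition of a nitrile ylide to an alkyne. Two bonds form: C9-C3 and C7-C5. C3-C5 and C9-N1 are each a triple bond on the left and a double bond on the right. The product holds a new five-membered ring with one nitrogen in it, and the dioxolane ring stays as drawn beside it.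

How high is the barrier to that new ring, and what becomes of the number from one kind of energy to the next? The starting point comes first. The setting, unless another is named: electronic energy, ωB97M-V/def2-TZVP//B3LYP-D3(BJ)/def2-SVP, the gas phase, with a barrier measured from the complex of the two partners. The calculation finds for this step a barrier of 11.4 kcal/mol at ωB97M-V/def2-TZVP//B3LYP-D3(BJ)/def2-SVP in the gas phase, in electronic energy, above the complex of the two partners.

What does zero-point energy do to that number? Zero-point energy is the vibrational energy that a molecule keeps even in its lowest vibrational state. Counted with that term, the step has a barrier of 11.6 kcal/mol at ωB97M-V/def2-TZVP//B3LYP-D3(BJ)/def2-SVP in the gas phase, in electronic energy with zero-point energy, above the complex of the two partners. At B3LYP-D3(BJ)/def2-SVP in the gas phase, electronic energy with zero-point energy in place of electronic energy moves the barrier, counted from the complex of the two partners, by 0.2 kcal/mol: the two values count as about the same.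

Where does enthalpy place the saddle point? The calculation gives a barrier of 10.6 kcal/mol at ωB97M-V/def2-TZVP//B3LYP-D3(BJ)/def2-SVP in the gas phase, in enthalpy, above the complex of the two partners. At B3LYP-D3(BJ)/def2-SVP in the gas phase, enthalpy in place of electronic energy moves the barrier, counted from the complex of the two partners, by 0.8 kcal/mol: the two values count as about the same.

And free energy, with every mode treated as harmonic? Here the step carries a barrier of 14.5 kcal/mol at ωB97M-V/def2-TZVP//B3LYP-D3(BJ)/def2-SVP in the gas phase, in free energy (harmonic, 1 atm), above the complex of the two partners. At B3LYP-D3(BJ)/def2-SVP in the gas phase, free energy (harmonic, 1 atm) in place of electronic energy raises the barrier, counted from the complex of the two partners, by 3.1 kcal/mol.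

What happens when the low modes are treated after Grimme? The step then has a barrier of 13.1 kcal/mol at ωB97M-V/def2-TZVP//B3LYP-D3(BJ)/def2-SVP in the gas phase, in free energy (low modes after Grimme, 1 atm), above the complex of the two partners. At B3LYP-D3(BJ)/def2-SVP in the gas phase, free energy (low modes after Grimme, 1 atm) in place of electronic energy raises the barrier, counted from the complex of the two partners, by 1.7 kcal/mol.

What does the standard state do to these two free energies? On the molar scale, the harmonic treatment gives a barrier of 14.5 kcal/mol at ωB97M-V/def2-TZVP//B3LYP-D3(BJ)/def2-SVP in the gas phase, in free energy (harmonic, 1 M), above the complex of the two partners. The treatment after Grimme gives a barrier of 13.1 kcal/mol at ωB97M-V/def2-TZVP//B3LYP-D3(BJ)/def2-SVP in the gas phase, in free energy (low modes after Grimme, 1 M), above the complex of the two partners.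

Where does the path end, once the new ring stands? The path has a reaction energy of -88.0 kcal/mol at B3LYP-D3(BJ)/def2-SVP in the gas phase, in electronic energy, between the minima at the two ends of the path. The step shows a reaction energy of -92.9 kcal/mol at ωB97M-V/def2-TZVP//B3LYP-D3(BJ)/def2-SVP in the gas phase, in electronic energy, between the minima at the two ends of the path.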